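I start at the reactant end of the path, with every bond still as drawn. The reaction is `N#C[CH:5]=[CH2:1].C[NH:4][CH:2](C)[CH3:7]>>C[CH:2]=[CH2:7].C[NH:4][CH:5](C#N)[CH3:1]`. Two molecules stand on the left. In the first, C5 carries a cyano group and is joined by a double bond to the methylene end C1. The second is an amine. Its N4 bears a methyl group and its own hydrogen, and N4 is joined to C2. C2 carries a methyl group and also C7, and C7 holds H7.

Now the right side. C2 and C7 make up a small alkene with a methyl group on C2. In the other molecule, N4 is joined to C5, the carbon with the cyano group, and C1 has become a methyl group that holds the former H7.

I list what has to change. H7-C1 forms. N4-C5 forms. C7-H7 breaks. C2-N4 breaks. C2-C7 rises to a double bond. C5-C1 drops to a single bond. That makes two bonds formed and two bonds broken. H7 passes from C7 to C1, and N4 passes from C2 to C5. I count round the reacting atoms: C2, N4, C5, C1, H7, C7. In the calculation they form a ring of six atoms at the transition state.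

Three things are open. Where does the transition state lie? How high is it? Do the bonds change together or one after the other?

I fix my terms now. The level is B3LYP-D3(BJ)/def2-SVP in the gas phase and the energies are given in electronic energy, unless something else is named; a barrier is counted from the complex of the two partners. Bond orders are Wiberg bond orders in the IAO basis and charges are IAO charges.

I look at the atoms near the start of the stretch, and at the four bonds that carry H7 and N4 from one partner to the other. In the calculation, 2% into the stretch of the path in which the bonds change, the electronic energy at B3LYP-D3(BJ)/def2-SVP in the gas phase stands at 27.2 kcal/mol above the complex of the two partners; H7-C1 is 2.19 Å long (bond order 0.02), N4-C5 is 2.08 Å long (0.18), C7-H7 is 1.10 Å long (0.94), C2-N4 is 1.47 Å long (0.98).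

Next I look for the saddle point. Where along the stretch does it lie? In the calculation, the transition state lies at 50% of the stretch of the path in which the bonds change. Judged by how far the bond changes have come, the transition state is central.

I read the same four bonds at that point, and I keep my eye on H7, the atom shared between C7 and C1. 50% into the stretch of the path in which the bonds change, the electronic energy at B3LYP-D3(BJ)/def2-SVP in the gas phase stands at 72.8 kcal/mol above the complex of the two partners; H7-C1 is 1.34 Å long (bond order 0.53), N4-C5 is 1.59 Å long (0.82), C7-H7 is 1.54 Å long (0.40), C2-N4 is 1.60 Å long (0.81).

At 50% of that stretch the path is not yet at its end: the energy there lies 69.0 kcal/mol above the minimum at the product end of the path. For the whole step the calculation has a reaction energy of 3.8 kcal/mol in electronic energy between the minima at the two ends of the path at B3LYP-D3(BJ)/def2-SVP in the gas phase.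

How high is the saddle point? In the calculation the climb comes out as a 72.8 kcal/mol barrier in electronic energy above the complex of the two partners at B3LYP-D3(BJ)/def2-SVP in the gas phase. The calculation also gives a 74.3 kcal/mol barrier in electronic energy above the complex of the two partners at ωB97M-V/def2-TZVP//B3LYP-D3(BJ)/def2-SVP in the gas phase.

That leaves the last open question, the sequence of the bond changes. I take the atoms one at a time. Now the two bonds at H7. Along the path C7-H7 and H7-C1 change together.

I turn to the two bonds at N4. Along the path N4-C5 changes before C2-N4. I want the place of each of them on the stretch. N4-C5 reaches half of its change at 30% of the stretch of the path in which the bonds change. C2-N4 reaches half of its change at 70% of that stretch.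

One pair remains, the two bonds that break. Along the path C2-N4 lags behind C7-H7.

I step back and ask what the whole stretch looks like. Is there any intermediate between the two ends? In the calculation, the path runs in one stage.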